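Which bonds have to be made and broken between the labelled atoms in `COC(=O)[CH:1]=[N+:3]=[N-:2].COC[C:9](C)=[S:8]>>COC[C@@:9]1(C)[N:2]=[N:3][C@@H:1](C(=O)OC)[S:8]1`? As drawn, from left to right, this step is a 1,3-dipolar cycloaddition of a diazo compound to a thiocarbonyl group. The bonds to make are C1-S8 and N2-C9. No atom leaves its partner outright: C1-N3 drops to a single bond, and S8-C9 drops to a single bond. The diazo compound `COC(=O)[CH:1]=[N+:3]=[N-:2]` has one hydrogen and a methyl ester group on C1, which is joined to N3, the central nitrogen with the formal positive charge; the terminal nitrogen N2 has the formal negative charge. The thiocarbonyl compound `COC[C:9](C)=[S:8]` has a methyl group and a methoxymethyl group on C9, which is double-bonded to the terminal sulfur S8. The product `COC[C@@:9]1(C)[N:2]=[N:3][C@@H:1](C(=O)OC)[S:8]1` is a five-membered ring made up of C1, S8, C9, N2 and N3. N2 and N3 are joined by a double bond there, and neither has a formal charge. C1 and C9 are both stereocentres, each drawn with a defined configuration. The structures are the gas-phase ones throughout, and a solvent model is laid on them in single-point calculations; barriers are told in electronic energy, at B3LYP-D3(BJ)/def2-SVP; as its zero a barrier has the separated molecules. This step's barrier is 4.8 kcal/mol in the gas phase and 6.6 kcal/mol in a conductor-like polarizable continuum model of acetonitrile: a change of +1.8 kcal/mol. Across the 46 steps counted in this class, the same change of medium shifts the barrier by +1.8 kcal/mol in the median, and by +0.8 kcal/mol to +2.6 kcal/mol in eight of ten; this step, itself counted, lies within that span. For a further step that belongs to this class, the barrier in the conductor-like model of acetonitrile is estimated as the one in the gas phase plus 1.8 kcal/mol, plus or minus 1.0 kcal/mol, the span's greatest distance from the median; the margin tells how well the one medium's barrier can stand in for the other's, nothing on the continuum model's accuracy; with 1.0 kcal/mol of margin on 1.8 kcal/mol, eight cases of ten share the sign of the shift, while its size runs from +0.8 kcal/mol to +2.6 kcal/mol. For the step at hand, 4.8 kcal/mol plus 1.8 kcal/mol gives 6.6 kcal/mol, the very value computed in the conductor-like model of acetonitrile, to the tenth; with nothing added the gap would be 1.8 kcal/mol.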